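`c1c(ccc(OCC)c1OCC)-c1non[c:2]1[NH:4][C:5](=[O:1])[c:3]1cc(ccc1)C` is compound P. I start at its ethoxy end. I pass a benzene ring with a second ethoxy group on the neighbouring ring carbon. That ring holds an oxadiazole ring, whose ring oxygen sits between ring nitrogens. I step to the ring carbon next door and reach C2. C2 holds N4. N4 holds H4 and C5. C5 holds O1 and C3, and C3 belongs to a benzene ring with a methyl group at the meta position.

The step, each time, is a turn about the bond from carbon to nitrogen in an N-aryl amide. I take C5-N4 as my axis here. The neural network potential OrbMol v2 produced the geometries and energies.

Next comes `c1cc2C(=O)N(c3cc(Cl)[c:11](cc3)[NH:9][C:12](c3[o:7]ccc3C)=[O:8])C(=O)c2cc1`, compound Q. I start at the methyl group on its furan ring. That group stands on the ring carbon beside the one holding C12. The ring oxygen O7 flanks that same carbon from the other side. C12 holds O8 and N9. N9 holds H9 and C11. C11 opens a benzene ring with a chlorine on the neighbouring carbon and a phthalimide group across the ring. My axis is C12-N9.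

Last is `c1(ccc(-n2cccc2)cc1)C(=O)N/[N:18]=C(/[C:17](=[O:16])[NH:15][c:13]1ccccc1F)C`, compound R. I start at its pyrrole ring and cross a benzene ring to a carbonyl group. An amide nitrogen links that carbonyl to N18. N18 is doubly bonded to a carbon that carries a methyl group and C17. C17 holds O16 and N15. N15 holds H15 and C13, and a fluorine sits on the ring carbon next to C13. The bond that turns is C17-N15.

The potential was built to copy ωB97M-V with def2-TZVPD. How do the barriers rank across these molecules? The measure is gas-phase electronic energy, from the starting form.

I begin with a climb of 11.2 kcal/mol to the saddle point for compound P. A single starting conformer stands behind each barrier. The step of compound P ends 1.4 kcal/mol above its start. The side of O1 of compound P is held by C2 in the starting form and by H4 in the final form. C5-N4 of compound P is 1.38 Å in the starting form, 1.46 Å at the top of the barrier and 1.39 Å in the final form. C2-N4 of compound P turns as well on the way. The group joined through C5-C3 of compound P turns as well. One way over the top was located for each molecule, and more may exist.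

Then I take a climb of 16.3 kcal/mol to the saddle point for compound Q. The end of compound Q lies 6.3 kcal/mol above the start. The side of O8 of compound Q is held by C11 in the starting form and by H9 in the final form. C12-N9 of compound Q goes from 1.37 Å in the starting form to 1.44 Å at the top of the barrier and to 1.38 Å in the final form. H9···O7 of compound Q goes from 2.2 Å in the starting form to 3.3 Å at the top of the barrier and to 3.8 Å in the final form.

I finish with a saddle point 21.5 kcal/mol above the start for compound R. Counted from the start, the final form of compound R is 7.2 kcal/mol higher. In the starting form C13 of compound R stands on the side of O16, and in the final form H15 does. At the top of the barrier C17-N15 of compound R comes to 1.44 Å; it is 1.36 Å in the starting form and 1.37 Å in the final form. H15···N18 of compound R is 2.2 Å in the starting form, 3.3 Å at the top of the barrier and 3.7 Å in the final form. The group joined through N15-C13 of compound R turns as well.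

From the lowest barrier to the highest the order is compound P, compound Q, compound R. I set the drawings side by side again. These molecules differ in more than the groups next to the axis.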